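The starting molecule `CC(C)[C@@H](N)C=O` is an amino aldehyde with a branched carbon chain; with labels on the atoms that take part it reads `C[CH:8]([CH3:9])[C@@H:7](N)[CH:5]=O`. C5 is the aldehyde carbon and carries the carbonyl oxygen and H5. C7, drawn as a stereocentre, carries the amino group and is bonded to both C5 and C8. C8 carries one hydrogen and two methyl groups, of which one is the labelled carbon C9. The four labelled carbons lie in a row in the drawing: C5, C7, C8, C9. On what the opening step changes: in step 1 C9-C5 forms and C7-C5 and C8-C9 break. Set side by side, the two drawings show what this means. In the reactant the methyl carbon C9 is bonded to C8, and in the products it is bonded to C5. In the reactant C5 is bonded to C7, and in the products these two atoms belong to different molecules. C7 and C8 have each given up one carbon neighbour, and C7-C8 rises to a double bond.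

The carbon skeleton is thereby cut into two molecules. One is `C/C=C\N`, with labels `C/[CH:8]=[CH:7]\N`: a three-carbon chain whose double bond joins C8, which keeps its unlabelled methyl group, to C7, which keeps the amino group. The other is acetaldehyde, `CC=O`, with labels `O=[CH:5][CH3:9]`: C5 keeps its oxygen and H5 and has C9 as its methyl group. The stereocentre drawn at C7 in the reactant is gone in the product, where C7 is a carbon of the double bond; the drawing fixes the arrangement at that double bond instead.

At the saddle point the reacting atoms C5, C7, C8 and C9 form a ring of four atoms. How far has each changing bond come in that one picture? Throughout, by bond order is meant the Wiberg bond order in the IAO basis, by charge the IAO charge, at B3LYP-D3(BJ)/def2-SVP on the data set's geometries. The calculation finds C9-C5 with a bond order of 0.54 at the saddle point of step 1, C7-C5 with a bond order of 0.73 and C8-C9 with a bond order of 0.30. Between the two carbons of the coming double bond it shows C7-C8 with a bond order of 1.11. The corresponding distances are 1.93 Å for C9-C5 and 1.65 Å for C7-C5 and 2.29 Å for C8-C9.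

Our convention, and no finding, settles which of several like atoms carries a label into the next step; apart from that an atom keeps its label through the whole chain.

The second step has these two molecules as its reactants, acetaldehyde `[CH3:9][CH:5]=O` and the amine `C/[CH:8]=[CH:7]\N`. In step 2 H5-C8 and C5-C7 form and C5-H5 breaks. In the reactants C5 carries H5, and C7 and C8 are the two carbons of the double bond. In the product the former H5 is bonded to C8 and C5 is bonded to C7. C7-C8 drops to a single bond. The aldehyde carbon and its hydrogen are thus added to the two carbons of the double bond, the carbon to the one with the amino group, the hydrogen to the one with the methyl group. The two reactants give one molecule, `CCC(N)C(C)=O`, with labels `C[CH2:8][CH:7](N)[C:5](=O)[CH3:9]`. C5 is a ketone carbon here: its neighbours are the oxygen, the methyl carbon C9 and C7. C7 carries the amino group and an ethyl group, which consists of C8 and the unlabelled methyl carbon. C8 is a methylene carbon, and H5 is one of its hydrogens. The drawing of this product marks no configuration at C7.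

At the saddle point the reacting atoms H5, C5, C7 and C8 form a ring of four atoms. How far has each of the two new bonds come there, and how much is left of the bond to hydrogen that breaks? Computed bond orders are H5-C8 with a bond order of 0.24 at the saddle point of step 2, C5-C7 with a bond order of 0.67 and C5-H5 with a bond order of 0.62. The carbon pair of the double bond has C7-C8 with a bond order of 1.10. The distances come out as 1.63 Å for H5-C8 and 1.72 Å for C5-C7 and 1.23 Å for C5-H5.

From the first structure to the last, by the labels: C9-C5 and H5-C8 are there at the end and were not at the start; C8-C9 and C5-H5 were there at the start and are not at the end; C7-C5 breaks and forms again on the way.

How high do the two saddle points lie, and where does the last structure stand against the starting molecule?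

All energies here are electronic energies, without zero-point or thermal corrections, at B3LYP-D3/TZVP in the gas phase; a barrier counts from the side before its step, each molecule optimised on its own. Energies: the RGD1 data set's own, at B3LYP-D3/TZVP; bond orders and charges: ours, at B3LYP-D3(BJ)/def2-SVP on its geometries; the set tied each saddle point to its reaction by a trained classifier and reports no path followed from any of them at a DFT level. No number here says that a molecule would take this road. Each step stands in the data set as an entry of its own, and we have laid them end to end: one entry's product side is the next entry's reactant side, and its energies in the two entries agree within 0.05 kcal/mol. The profile in kcal/mol, heights counted from the starting molecule: step 1, a barrier of 84.2 to a saddle point at 84.2, products at 16.5; step 2, a barrier of 49.1 to a saddle point at 65.6, product at -6.1. As to the top of this profile, no point of this chain lies higher than the saddle point of step 1, 84.2 kcal/mol above the starting molecule. As to the two steps set against each other, step 1 has the largest barrier, 84.2 kcal/mol, which is also the largest rise to any later saddle point: judged by electronic energy, it is the slowest step of this chain. As to the ketone, the end of this chain lies 6.1 kcal/mol below the starting molecule. For the second saddle point the bookkeeping is spelled out: step 2's barrier, 49.1 kcal/mol, is counted from the products of step 1, which lie 16.5 kcal/mol above the starting molecule: so the saddle point of step 2 lies 65.6 kcal/mol above the starting molecule.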